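In `COC(OC)[N+:2]([BH-:6](C)C)=[CH2:3]>>COC(OC)[N:2]([B:6](C)C)[CH3:3]`, the left-hand molecule has the nitrogen N2 at its centre, and three groups sit on it. The methylene carbon C3 is joined to N2 by a double bond. The boron B6 is joined to N2 by a single bond. The third group is a dimethoxymethyl group, a carbon bearing one hydrogen and two methoxy groups, attached to N2 through that carbon. This carbon stands one bond from N2 and two bonds from each of B6 and C3. B6 bears two methyl groups and the hydrogen H6, and C3 bears two hydrogens of its own. The drawing puts a formal positive charge on N2 and a formal negative charge on B6, and the molecule as a whole is neutral. B6 and C3 are both neighbours of N2, and H6 moves from one to the other: B6-H6 breaks, H6-C3 forms, and C3-N2 drops to a single bond. The product is a neutral aminoborane with no formal charges, in which C3 is a methyl carbon on N2 and B6 bears no hydrogen.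

37 reactions that we have computed ourselves make up a card (a summary in numbers, counted over reactions of one class) of this reaction's class: each is, as drawn, a hydride shift from boron to carbon in the Lewis adduct of a borane and an imine; without exception they start from the adduct of borane or dimethylborane and an imine of formaldehyde, and have their barrier counted from that adduct, not from the free reactants. A barrier counts from the minimum at the reactant end of the path; all energies are electronic, at ωB97M-V/def2-TZVP//B3LYP-D3(BJ)/def2-SVP in the gas phase. Eight of ten barriers of the card lie between 22.3 kcal/mol and 27.5 kcal/mol; the median is 25.5 kcal/mol. Estimating each member by the median of all the others gives a mean absolute error of 1.9 kcal/mol, and 68% of the members come out within two kcal/mol. The card's estimate for this reaction, made without it, comes to 25.6 kcal/mol. Computed, this reaction's barrier comes to 21.3 kcal/mol. This barrier lies under the lower end of the span in which eight of ten of the card's barriers lie. At 4.3 kcal/mol too high, the estimate's miss is larger than the card's mean error of 1.9 kcal/mol. At the saddle point, H6-C3 measures 1.89 Å to 2.07 Å in eight of ten of the card's reactions, 1.95 Å by the card's estimate and 1.97 Å in the calculation; B6-H6 measures 1.25 Å to 1.27 Å in eight of ten of the card's reactions, 1.26 Å by the card's estimate and 1.26 Å in the calculation.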